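In `C[C:1]1=CC[CH:4]=[C:3](C)[O:7]1>>C[C:1]1=CC[CH:4]1[C:3](C)=[O:7]` the bond to be made is C1-C4 and the bond to be broken is C1-O7. The class of this step gathers steps that start from one molecule, drawn from a public data set and recomputed at one level, in each of which, as here, a carbon-carbon bond forms, a carbon-oxygen bond breaks, a carbon-oxygen single bond becomes a double bond and a carbon-carbon double bond becomes a single bond. In the steps of one class the same bonds change and the same ones share an atom; the members have at most 10 non-hydrogen atoms. The reactant is a neutral six-membered ring of five carbons and one oxygen, with O7 as the ring oxygen. O7 is bonded to C1 and C3, and each of these two carbons carries a methyl group. C1 is joined by a double bond to a ring methine carbon, which is bonded to the ring methylene carbon. The methylene carbon is bonded to C4, which carries one hydrogen and is joined by a double bond to C3. C1 and C4 share no bond in the reactant; C1-C4 forms across the ring, and C1-O7 breaks at the same carbon. C3-O7 rises to a double bond, and C3-C4 drops to a single bond. At the saddle point the reacting atoms C1, C4, C3 and O7 form a ring of four atoms. The product is a cyclobutene whose new four-membered carbon ring consists of C1, C4, the methine carbon and the methylene carbon. C1 bears the methyl group, and C4 bears one hydrogen and an acetyl group with C3 as its carbonyl carbon. O7, now bonded to C3 alone, is the ketone oxygen. The two barriers told here count from the minimum at the reactant end of the path; in this class one molecule passes through the saddle point; all at B3LYP-D3(BJ)/def2-SVP, geometries and harmonic frequencies too, as an ideal gas at 298.15 K and 1 atm. A free energy of activation holds more than the electronic barrier: the changes in zero-point energy and thermal enthalpy, and the entropy change times minus the temperature. -5.2 kcal/mol: that is the correction of this step, whose barrier is 86.3 kcal/mol in electronic energy and 81.1 kcal/mol in free energy. Taken alone the entropy term amounts to -1.9 kcal/mol; with one molecule, translation is kept and rotation nearly so, and what changes is vibration. 79 of this class's steps give a median correction of -1.8 kcal/mol; their middle four fifths span -3.5 kcal/mol to -0.3 kcal/mol; the step told here lies under that range. To estimate a further step of this class, take 1.8 kcal/mol off its electronic barrier and expect to be within 1.7 kcal/mol, as for at least four in five counted steps. The rule's answer for this step is 84.5 kcal/mol, the calculated barrier 81.1 kcal/mol; they part by 3.4 kcal/mol: outside the margin.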